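In `Clc1ccc(/[CH:6]=[CH:3]/[CH2:4][O:8][C:2]#[N:7])cc1>>Clc1ccc([C@@H:6]([N:7]=[C:2]=[O:8])[CH:3]=[CH2:4])cc1`, the bond N7-C6 has to be made and the bond O8-C4 broken: what else changes between the labelled atoms, and how high is the barrier of the step?

The step drawn here, read from left to right, is a [3,3]-sigmatropic rearrangement of an allylic cyanate or thiocyanate to an isocyanate or isothiocyanate.

The reactant holds a chain of three carbons, C6, C3 and C4. C4 is a methylene carbon and bears O8. O8 carries the cyano group, whose carbon C2 is joined to N7 by a triple bond. N7, at the end of that group, carries no other bond. C3 bears one hydrogen and is double-bonded to C6. C6 bears one hydrogen and a para-chlorophenyl ring, and the drawing places this ring and C4 trans across the C3-C6 double bond. N7 and C6 stand at the two ends of the chain C6, C3, C4, O8, C2, N7, and at the saddle point these reacting atoms form a ring of six atoms.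

Beside the two bonds named in the question, four bonds change their order. C3-C6 drops to a single bond. C4-C3 rises to a double bond. C2-O8 rises to a double bond. N7-C2, a triple bond in the reactant, is a double bond in the product. The para-chlorophenyl ring and its chlorine are drawn unchanged on both sides.

In the product, C6 bears N7, and it is a stereocentre drawn with one defined configuration. C3 and C4 form a terminal vinyl group, and N7, C2 and O8 make up the isocyanate group, with two double bonds at C2.

The geometries come from B3LYP-D3(BJ)/def2-SVP; the barriers, electronic energies in the gas phase, count from the reactant at its lowest located minimum.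

The barrier of this step: 12.9 kcal/mol at B3LYP-D3(BJ)/def2-SVP; 10.3 kcal/mol at B3LYP-D3(BJ)/def2-TZVP; the move, -2.6 kcal/mol.

Over 165 steps of the class, computed alike, that change has a median of -2.1 kcal/mol; its middle eight tenths run from -2.6 kcal/mol to -0.8 kcal/mol: this step lies at the lower edge of that span.

For a next step of this class computed alike: add the class's median to the barrier at B3LYP-D3(BJ)/def2-SVP and allow for 1.3 kcal/mol: so near the sum came to the barrier at B3LYP-D3(BJ)/def2-TZVP in eight of ten or more of these steps.

For this step too the sum came within the allowance: 10.8 kcal/mol, 0.5 kcal/mol from its barrier at B3LYP-D3(BJ)/def2-TZVP.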